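`C(#N)C1(CCCC[CH2:7]1)Nc1nc(C#N)nc(n1)NC.c1cccc2c1C([N:6]([O:5])C2=O)=O`

How high is the barrier for O5 to take H7 off C7?

I write the step down as drawn: `C(#N)C1(CCCC[CH2:7]1)Nc1nc(C#N)nc(n1)NC.c1cccc2c1C([N:6]([O:5])C2=O)=O>>[C@@]1(C#N)(Nc2nc(C#N)nc(n2)NC)[CH:7]CCCC1.C1(=O)c2ccccc2C(=O)[N:6]1[OH:5]`

As drawn, the step is a hydrogen atom transfer to the phthalimide N-oxyl radical.

I read the structures now. C7-H7 breaks. H7-O5 forms. I keep my eye on those atoms.

The substrate has a six-membered carbon ring. C7 is a methylene carbon of that ring. Its ring neighbour carries a cyano group and an amino nitrogen. That nitrogen links the ring to a triazine, which bears a second cyano group and a methylamino group. In the product, C7 is drawn as a radical carbon with one hydrogen left.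

Now the other partner. The phthalimide oxyl has a five-membered imide ring fused to a benzene ring. N6 is the ring nitrogen, flanked by two carbonyl groups. O5 is bonded to N6 and is drawn as the radical atom. In the product, O5 carries the former H7.

Two things stay open. Does the cyano group next to C7 matter here? Does N6-O5 feel the change at O5? I cannot settle either from the drawing, and I move on.

What lengths do the reacting bonds reach at the saddle point? The optimised structure has 1.18 Å for H7-O5 and 1.35 Å for C7-H7 at the saddle. Beside those I set C7-H7 at 1.09 Å at the reactant end of the path and H7-O5 at 0.98 Å at the path's product end.

Next, N6-O5. It is drawn as a single bond on both sides. I line up three computed values: N6-O5 at 1.25 Å at the reactant end of the path, N6-O5 at 1.33 Å in the transition state and N6-O5 at 1.36 Å in the path's last minimum.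

Now I turn to the energy: numbers mean gas-phase electronic energy, counted from the two partners' complex.

A neural network potential named OrbMol v2 yielded both energies and geometries. The potential was fitted to ωB97M-V with def2-TZVPD. A small network taught on similar steps at the potential's target DFT level corrected the electronic energies.

Back to my opening question. The computation shows a barrier that comes to 29.1 kcal/mol. The barrier is counted from a single arrangement and conformer of the partners, and a lower one may exist.

One thing remains: how do the two sides of the step compare? For that I have a 21.8 kcal/mol reaction energy, between the path's two minima, the products lying together as one complex. Zero-point energy is missing from the electronic energies, and a hydrogen moves in this step.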